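`C[C:7](=O)[O:2]/[CH:6]=[CH:3]\[C:8](c1ccccc1F)=[O:9]>>C[C:7](=O)[O:9]/[C:8](c1ccccc1F)=[CH:3]\[CH:6]=[O:2]`

`C[C:7](=O)[O:2]/[CH:6]=[CH:3]\[C:8](c1ccccn1)=[O:9]>>C[C:7](=O)[O:9]/[C:8](c1ccccn1)=[CH:3]\[CH:6]=[O:2]`

The pair shown is made of two reactions of a single class: from left to right as drawn, a 1,5-shift of an acyl group between the two oxygens of an enol ester of a 1,3-dicarbonyl compound each time.

Same in both reactions: the chain O2, C6, C3, C8, O9 and the acetyl carbon C7, with the same labels, for the 2-fluorophenyl member and the 2-pyridyl member alike. One account of the bonds covers both.

Left-hand side: C7, carrying its methyl group and its own carbonyl oxygen, is bonded to O2. O2 is on C6, C6 is double-bonded to C3, and C3 is single-bonded to C8. C8 is a ketone carbon, with O9 as its oxygen. Each of C6 and C3 bears one hydrogen.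

Right-hand side: C7 is bonded to O9, O9 is on C8, and C8 is double-bonded to C3. C3 is single-bonded to C6, an aldehyde carbon with O2 as its oxygen.

Between the two sides, O9-C7 forms and O2-C7 breaks. C8-C3 rises to a double bond, and C6-O2 rises to a double bond. O9-C8 drops to a single bond, and C3-C6 drops to a single bond.

The one group that differs is the ring on C8: 2-fluorophenyl in one member, 2-pyridyl in the other. On both sides a ring carbon is bonded directly to C8, an atom whose own bonds change. In the 2-fluorophenyl member, the fluorine is on the ring carbon next to that attachment carbon. In the 2-pyridyl member, the ring nitrogen is itself next to the attachment carbon.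

The four reaction energies are electronic energies, computed for the gas phase; which member has the lower, that is the more negative, reaction energy is said only for differences above 1.0 kcal/mol; reactants and products keep the structures optimised at B3LYP-D3(BJ)/def2-SVP, at whichever level their energy is computed; one definition serves both members: right-hand side less left-hand side, taken between the reactant and the product, each at its lowest located minimum.

The reaction energies at B3LYP/def2-SVP are 1.3 kcal/mol (the 2-fluorophenyl member) and 4.2 kcal/mol (the 2-pyridyl member): the 2-fluorophenyl member is lower in reaction energy by 2.9 kcal/mol.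

At B3LYP-D3(BJ)/def2-SVP, 1.3 kcal/mol is computed as the reaction energy of the 2-fluorophenyl member, 2.0 kcal/mol as that of the 2-pyridyl member; neither is named as the lower, since 0.7 kcal/mol is too close to call.

The difference, the 2-pyridyl member's reaction energy less the 2-fluorophenyl member's, is what a formal exchange would cost or give: the 2-pyridyl member's reaction forwards together with the 2-fluorophenyl member's backwards.

The shifts from B3LYP/def2-SVP to B3LYP-D3(BJ)/def2-SVP are 0.0 kcal/mol (the 2-fluorophenyl member) and -2.2 kcal/mol (the 2-pyridyl member); that takes the difference from +2.9 kcal/mol to +0.7 kcal/mol: a change of 2.2 kcal/mol.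

In this class, where 311 pairs of 235 reactions are counted, this change of level shifts a reaction energy by 0.6 kcal/mol and the difference within a pair by 0.3 kcal/mol, median sizes; in eight pairs out of ten the difference changes by at most 1.0 kcal/mol; ranking is possible at B3LYP/def2-SVP for 104 pairs: at B3LYP-D3(BJ)/def2-SVP the ranking comes out the same in 61, opposite in 2, too close to call in 41; this pair is part of that count.

If the pair is a new one of this class, the difference at B3LYP-D3(BJ)/def2-SVP can be put equal to the one at B3LYP/def2-SVP, a rule that is off by 1.0 kcal/mol or less eight times out of ten; of the 104 ranked pairs the ranking survives in 61; the 0.3 kcal/mol of a difference compares with 0.6 kcal/mol for a reaction energy on its own: at least double; what is measured is the change of level, not the error of either level.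

This pair: a change of 2.2 kcal/mol in the difference, outside the 1.0 kcal/mol that covers eight pairs in ten; the 2-fluorophenyl member lies lower at B3LYP/def2-SVP, while at B3LYP-D3(BJ)/def2-SVP no lower member can be named.

How often such an estimate holds was counted on some computed cases of the class; for further cases it may hold less often.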